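In `C[C:9]1=[C:6](Br)[C@@:8]2(C(F)(F)F)[C:4](=O)[O:7][C@@H:11]1[CH:2]=[CH:5]2>>O=[C:4]=[O:7].C[c:9]1[cH:11][cH:2][cH:5][c:8](C(F)(F)F)[c:6]1Br`, the bridgehead C8 carries a trifluoromethyl group and the bridgehead C11 a single hydrogen. As drawn, from left to right, this step is a retro-Diels-Alder loss of carbon dioxide from the bicyclic adduct of a 2-pyrone and an alkyne. Next to C8 stands C6, which carries a bromine atom, and next to C11 stands C9, which carries a methyl group; C6 and C9 share a drawn double bond and form one bridge between the bridgeheads. C5 and C2 form a second bridge, and they too share a drawn double bond, with one hydrogen on each carbon. The third bridge runs from C8 through the carbonyl carbon C4 and the ring oxygen O7 to C11. Each of the three bridges holds two atoms, and any two of them close a six-membered ring through the bridgeheads. Two bonds break, C8-C4 and C11-O7, and both belong to the third bridge, which departs as one molecule. O7-C4 rises to a double bond, and C4, now double-bonded to both oxygens, is the carbon of `O=C=O`. What remains is `C[c:9]1[cH:11][cH:2][cH:5][c:8](C(F)(F)F)[c:6]1Br`, and what is new in it is a benzene ring made of C8, C6, C9, C11, C2 and C5, in which C8 bears the trifluoromethyl group as its one substituent and C11 bears its hydrogen. Barriers from the reactant at its lowest located minimum, in electronic energy, in the gas phase, on geometries optimised at B3LYP-D3(BJ)/def2-SVP. From B3LYP/def2-SVP to B3LYP-D3(BJ)/def2-SVP this step's barrier goes from 16.2 kcal/mol to 15.9 kcal/mol: by -0.3 kcal/mol. In its class, 357 steps computed alike, the same change comes to -0.4 kcal/mol in the median and to between -0.7 kcal/mol and -0.1 kcal/mol in eight of ten: this step lies inside that span. For a next step computed alike expect the barrier at B3LYP-D3(BJ)/def2-SVP within 0.3 kcal/mol of its barrier at B3LYP/def2-SVP plus the class's median: in the class itself that held for eight of ten or more of the steps. With nothing added this step's barrier at B3LYP/def2-SVP lies 0.3 kcal/mol from the one at B3LYP-D3(BJ)/def2-SVP; the class's median brings it to 15.8 kcal/mol, which is 0.1 kcal/mol off: within the allowance. This step belongs to the 357 steps counted.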